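In `C/[CH:5]=[S+:7]/[O-:3].C=CC(=O)[CH:2]=[CH2:6]>>C=CC(=O)[C@@H:2]1[O:3][S:7][C@@H:5](C)[CH2:6]1`, C5 of the sulfine `C/[CH:5]=[S+:7]/[O-:3]` bears a methyl group and one hydrogen and is drawn doubly bonded to S7, which carries the formal positive charge, while O3 on S7 carries the formal negative charge. In the divinyl ketone `C=CC(=O)[CH:2]=[CH2:6]`, C2 is the vinyl carbon attached to the carbonyl carbon and bears one hydrogen, C6 is the methylene end of that vinyl group, and the carbonyl carbon bears a second vinyl group. As drawn, from left to right, this step is a 1,3-dipolar cycloaddition of a sulfine (a thiocarbonyl oxide) to an alkene. This sulfine has two forms, and this step starts from the one with the larger group on carbon across from the oxygen; its barrier and reaction energy count from that form alone. Two bonds form: C5-C6 joins the sulfine carbon to the methylene end, and O3-C2 joins the sulfine oxygen to the carbon attached to the carbonyl group. C5-S7 drops to a single bond, and C6-C2 drops to a single bond. At the saddle point the five reacting atoms form a ring, and the transition state is exo, with the ketone's carbonyl group s-cis to the reacting double bond beside it. The product `C=CC(=O)[C@H:2]1[CH2:6][C@H:5](C)[S:7][O:3]1` is a five-membered ring of one oxygen, one sulfur and three carbons, with no formal charges; C5 and C2 are its two stereocentres, C5 bearing the methyl group and C2 the carbonyl group. Both barriers count from the separated molecules, at B3LYP-D3(BJ)/def2-SVP in the gas phase, with geometries and harmonic frequencies of that level; in this class two molecules meet at the saddle point. Zero-point energy is what a molecule's vibrations keep at absolute zero; a barrier takes in its change from starting point to saddle point. This step's barrier goes from 2.7 kcal/mol in electronic energy to 4.3 kcal/mol with zero-point energy: by +1.6 kcal/mol. The class is counted over 491 steps: their median correction is +1.5 kcal/mol, and four in five of them fall between +1.3 kcal/mol and +1.8 kcal/mol; the step told here lies inside that range. To estimate a further step of this class, add 1.5 kcal/mol to its electronic barrier and expect to be within 0.3 kcal/mol, as for at least four in five counted steps. For this step the sum is 4.2 kcal/mol, the computed barrier 4.3 kcal/mol: a gap of 0.1 kcal/mol, inside the margin. A basis as small as def2-SVP describes oxidised sulfur poorly. On the same geometries the more reliable ωB97M-V/def2-TZVP gives this step an electronic barrier of 14.2 kcal/mol.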